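Question: how does the step `O[CH:6]=[O:5].C=[C:7]=[N:2][CH2:9]N>>C=[C:7](/[N:2]=[CH:9]\N)[CH:6](O)[OH:5]` run along its path, where does its transition state lie, and how high is its barrier?

Start with the structures as drawn. The first partner, `[O:5]=[CH:6]O`, has a carbonyl group made of C6 and O5, and C6 also carries a hydroxyl group and a hydrogen. The second partner, `C=[C:7]=[N:2][CH2:9]N`, is a cumulene in which C7 is doubly bonded to a terminal methylene carbon on one side and to N2 on the other. N2 is singly bonded to C9, a methylene carbon that carries an amino group and the hydrogen H9. In the product `C=[C:7](/[N:2]=[CH:9]\N)[CH:6](O)[OH:5]` C7 keeps its methylene double bond, and C6 now bears two hydroxyl groups.

The bonds can be read off in turn. C6-C7 forms. O5-H9 forms. C9-H9 breaks. C7-N2 drops to a single bond, C9-N2 rises to a double bond, and C6-O5 drops to a single bond. The reacting atoms C6, O5, H9, C9, N2 and C7 close a ring of six atoms at the transition state.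

What would one expect from the structures alone? The forecaster reasoned that the amino group on C9 should loosen H9 and support the growing double bond between C9 and N2. It thought that the cumulene would give up one of its double bonds readily. Against this, the forecaster argued that joining C6 to C7 and moving a hydrogen across the ring should be costly, and its barrier guess weighed the two sides. For the sequence, the forecaster expected the carbon-carbon bond to start first, so that C9 would become acidic. It reasoned that C9-H9 would then loosen and that O5-H9 would tighten only afterwards. The forecaster pictured a path in two stages, with carbon-carbon bonding expected first and hydrogen migration expected second. The transition state was expected to lie about midway between the two ends.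

Now the calculation, with two conventions. On energies, unless something else is named, an energy here is an electronic energy at B3LYP-D3(BJ)/def2-SVP in the gas phase, and a barrier is counted from the complex of the two partners. On bonding, by bond order is meant the Wiberg bond order in the IAO basis, by charge the IAO charge.

The place to look on the way up is the top of the profile, where H9 stands between C9 and O5: 48% into the stretch of the path in which the bonds change, the electronic energy at B3LYP-D3(BJ)/def2-SVP in the gas phase stands at 41.6 kcal/mol above the complex of the two partners; C6-C7 is 2.10 Å long (bond order 0.37), O5-H9 is 1.28 Å long (0.39), C9-H9 is 1.33 Å long (0.45). The transition state comes at 48% of the stretch of the path in which the bonds change. Concerning its position, the blind forecast that the transition state would be central holds: judged by how far the bond changes have come, the transition state is central. For the two bonds to H9, C9-H9 and O5-H9 are about equally far along at the transition state. As to the sequence, the blind forecast that C9-H9 would change before O5-H9 along the path stays open: the calculation does not settle it. The forecast that the path would run in two stages does not hold: along the path the bonds change in one stage.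

The height of this point is a barrier of 41.6 kcal/mol in electronic energy above the complex of the two partners at B3LYP-D3(BJ)/def2-SVP in the gas phase. A single-point energy on the same geometry yields a barrier of 49.0 kcal/mol in electronic energy above the complex of the two partners at ωB97M-V/def2-TZVP//B3LYP-D3(BJ)/def2-SVP in the gas phase. On the height, the blind forecast of 28.0 kcal/mol for the barrier in electronic energy above the complex of the two partners at B3LYP-D3(BJ)/def2-SVP in the gas phase lies 13.6 kcal/mol under the calculated value.

What remains is the product end, where the thing to check is C6-C7 and where H9 has come to rest: 97% into the stretch of the path in which the bonds change, the electronic energy at B3LYP-D3(BJ)/def2-SVP in the gas phase stands at 5.2 kcal/mol above the complex of the two partners; C6-C7 is 1.72 Å long (bond order 0.86), O5-H9 is 0.98 Å long (0.80), C9-H9 is 1.84 Å long (0.05).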